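The chloro member is drawn as `C/[CH:9]=[CH:3]/[CH:2]=[CH:1]/Cl.c1coc([CH:7]=[O:4])n1>>C[C@H:9]1[CH:3]=[CH:2][C@@H:1](Cl)[C@H:7](c2ncco2)[O:4]1`. The acetoxy member is drawn as `CC(=O)O/[CH:1]=[CH:2]/[CH:3]=[CH:9]/C.c1coc([CH:7]=[O:4])n1>>CC(=O)O[C@H:1]1[CH:2]=[CH:3][C@@H:9](C)[O:4][C@@H:7]1c1ncco1`. Both dienes carry a methyl group on C9. At the other end of the diene, on C1, the chloro diene carries a chlorine atom and the acetoxy diene an acetoxy group, bonded through its oxygen. The aldehyde is the same in both, `[O:4]=[CH:7]c1ncco1`, with C7 as its carbonyl carbon and O4 as its carbonyl oxygen.

Where does the varied group sit relative to the bonds that change? C1-C7 forms and C9-O4 forms. The drawn product holds a six-membered ring with O4 in it. C2-C3 rises to a double bond, C1-C2 and C3-C9 drop to single bonds, and C7-O4 drops to a single bond. The varied group therefore sits directly on an atom that gains a bond. In both members the reacting atoms form a ring of six atoms at the transition state, and the shape is exo.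

What should this swap do to the barrier? The forecaster reasoned that the aldehyde would be the electrophilic partner. It reasoned that the barrier would fall as the diene grew richer in electrons. The forecaster argued that the acetoxy oxygen would donate its lone pairs into the diene, and that the ester carbonyl would drain some of that donation. Chlorine was thought to be a poor donor with a strong inductive pull. The forecaster concluded that the acetoxy member would have the lower barrier, and it guessed a size for the gap.

Here the level is ωB97M-V/def2-TZVP//B3LYP-D3(BJ)/def2-SVP in the gas phase, energies are told in electronic energy and a barrier is measured from the separated molecules, save where something else is named. The blind forecast that the acetoxy member would have the lower barrier holds: the barrier in electronic energy above the separated molecules at ωB97M-V/def2-TZVP//B3LYP-D3(BJ)/def2-SVP in the gas phase for the acetoxy member, 18.3 kcal/mol, is lower than that for the chloro member, 21.5 kcal/mol. Set side by side, the barrier in electronic energy above the separated molecules at ωB97M-V/def2-TZVP//B3LYP-D3(BJ)/def2-SVP in the gas phase of the acetoxy member lies 3.2 kcal/mol below that of the chloro member. On the size of this gap, the blind forecast of 2.0 kcal/mol for the gap by which the acetoxy member would lie below the other, both barriers taken in electronic energy above the separated molecules at ωB97M-V/def2-TZVP//B3LYP-D3(BJ)/def2-SVP in the gas phase, came out 1.2 kcal/mol too small, which counts as a hit.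

What do the two transition states look like? The charges are IAO charges and the bond orders are of Wiberg's kind, in the IAO basis, at B3LYP-D3(BJ)/def2-SVP. The varied group stands on C1. The bond to ask about next is C1-C7, and then C9-O4 at the methyl end. At the transition state of the chloro member, C9-O4 and C1-C7 are about equally far along. At the transition state of the acetoxy member, C9-O4 and C1-C7 are about equally far along. Across the pair, the two members are about the same in the share of its change in bond order that C1-C7 has made, the share of its change in bond order that C9-O4 has made, the charge on C9 and the charge on C7, all at the transition state. As for the place of the saddle point along the path, the transition state is central in both members.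

What differs, then? Two reacting atoms remain to look at: C1, which bears the varied group, and O4, the carbonyl oxygen. At the carbon, the charge on C1 at the transition state of the acetoxy member, 0.04 e, is more positive than that at the transition state of the chloro member, -0.17 e. At the oxygen, the charge on O4 at the transition state of the chloro member, -0.40 e, is more positive than that at the transition state of the acetoxy member, -0.43 e.

Where does the step end? The reaction energy in electronic energy between the separate, relaxed molecules of the two sides at ωB97M-V/def2-TZVP//B3LYP-D3(BJ)/def2-SVP in the gas phase for the chloro member, -28.8 kcal/mol, and that for the acetoxy member, -28.5 kcal/mol, are about the same.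

One question remains: how far does the effect hang on the level? For comparison, the barrier in electronic energy above the separated molecules at B3LYP-D3(BJ)/def2-SVP in the gas phase for the chloro member, 16.0 kcal/mol, is higher than that for the acetoxy member, 13.0 kcal/mol.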